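`CN(C)C(=O)[N-:6]/[N+:9](C)=[N:3]/C.C[C:1]#[CH:8]>>CN(C)C(=O)[N:6]1[N:9](C)[N:3](C)[CH:8]=[C:1]1C`

`CN(C)C(=O)[N-:6]/[N+:9](C)=[N:3]/C.FC(F)(F)[C:1]#[CH:8]>>CN(C)C(=O)[N:6]1[N:9](C)[N:3](C)[CH:8]=[C:1]1C(F)(F)F`

One class holds both reactions shown: taken from left to right as drawn, either one is a 1,3-dipolar cycloaddition of an azimine to an alkyne.

The methyl member carries a methyl group on C1 where the trifluoromethyl member carries a trifluoromethyl group; that is the one change between the two reactions. The left-hand side of each reaction holds two separate molecules. One is the same azimine in both, with the three nitrogen atoms N6, N9 and N3 in a chain: N6 bears a negative formal charge and the dimethylcarbamoyl group, N9 bears a positive formal charge, and N9 is joined to N3 by a double bond. The other is a terminal alkyne with the triple bond C8-C1, in which C8 carries hydrogen and C1 carries the changed group. The right-hand side of each reaction is one molecule with a ring of five atoms, N6, N9, N3, C8 and C1 in that order. Two bonds form, N3-C8 and N6-C1, and no bond of the left-hand side is gone. N3-N9 drops to a single bond, C8-C1 is a double bond on the right-hand side, and the formal charges on N6 and N9 are absent there. On the left-hand side the changed group is attached to C1, one end of the triple bond; on the right-hand side it is attached to that same atom, now a ring carbon holding the new bond to N6 and the double bond to C8.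

For both members the reaction energy is taken between the separate, relaxed molecules of the two sides, right-hand side less left-hand side; at neither level is a structure relaxed again: reactants and products stand as optimised at B3LYP-D3(BJ)/def2-SVP; lower means further towards the negative; at 1.0 kcal/mol or less apart, two reaction energies are too close to call; the four reaction energies are electronic energies, computed for the gas phase.

The reaction energies at B3LYP/def2-SVP are -49.7 kcal/mol (the methyl member) and -52.7 kcal/mol (the trifluoromethyl member): the trifluoromethyl member is lower in reaction energy by 3.0 kcal/mol.

The methyl member's reaction energy at B3LYP-D3(BJ)/def2-SVP amounts to -58.4 kcal/mol, the trifluoromethyl member's to -61.8 kcal/mol; the difference comes to 3.4 kcal/mol, and the lower value belongs to the trifluoromethyl member.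

The trifluoromethyl member's reaction energy less the methyl member's equals the energy of an exchange on paper, in which the trifluoromethyl member's reaction runs forwards and the methyl member's backwards.

The shifts from B3LYP/def2-SVP to B3LYP-D3(BJ)/def2-SVP are -8.7 kcal/mol (the methyl member) and -9.1 kcal/mol (the trifluoromethyl member); the difference was -3.0 kcal/mol and becomes -3.4 kcal/mol: a change of 0.4 kcal/mol.

From 390 reactions of this class 590 pairs were formed and counted: the median sizes are 8.0 kcal/mol for the shift of a reaction energy and 0.5 kcal/mol for the change of a difference; in eight pairs out of ten the change stays at 0.9 kcal/mol or less; a lower member is named at B3LYP/def2-SVP in 477 pairs; at B3LYP-D3(BJ)/def2-SVP that member stays lower in 439, gives way in none, and the call is too close in 38; this pair was itself counted for the class.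

For one more pair from the class, the difference at B3LYP/def2-SVP is kept as the estimate at B3LYP-D3(BJ)/def2-SVP, with 0.9 kcal/mol either way covering eight cases out of ten; of the 477 ranked pairs the ranking survives in 439; one reaction energy alone shifts by 8.0 kcal/mol in the median, at least double the 0.5 kcal/mol of a difference; agreement between the two settings is counted; the accuracy of either level is a separate matter.

Carried over unchanged, this pair's difference would be off by 0.4 kcal/mol, within the 0.9 kcal/mol allowed; at B3LYP/def2-SVP as at B3LYP-D3(BJ)/def2-SVP, the lower reaction energy belongs to the trifluoromethyl member.

How often such an estimate holds was counted on some computed cases of the class; for further cases it may hold less often.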